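Let's start with what sits around the reacting atoms in this reaction: `CC(C)(c1cc(F)cc(F)c1)[CH:1]=[O+:6][BH3-:8]>>CC(C)(c1cc(F)cc(F)c1)[CH2:1][O:6][BH2:8]`. The step drawn here, read from left to right, is a hydride shift from boron to carbon in the Lewis adduct of a borane and a carbonyl compound. You have one molecule on each side of the arrow, and each is neutral overall. What do you see on the carbon side? C1 carries one hydrogen of its own and a double bond to O6, and its third neighbour is a carbon with no hydrogen on it. That neighbouring carbon bears two methyl groups and a phenyl ring, and the ring has two fluorines, each meta to the point of attachment. None of these groups takes part in the bond changes of this step. And on the other side? O6 is the bridge: it is drawn with a formal positive charge, and it holds C1 on one side and B8 on the other. B8 bears three hydrogens and a formal negative charge, and one of those hydrogens is named H8. Which bonds have to change? Keep your eye on H8. The B8-H8 bond breaks and a new bond H8-C1 forms, so one bond forms and one breaks as drawn. C1-O6 drops to a single bond in the same step. B8-O6 is drawn as a single bond on both sides of the arrow. What is new in the product, `[BH2:8][O:6][CH2:1]C(C)(C)c1cc(F)cc(F)c1`? C1 now bears two hydrogens, the former H8 among them, B8 now bears two hydrogens and O6, and no formal charge is left on either O6 or B8. Barriers from the reactant at its lowest located minimum, in electronic energy, in the gas phase, on geometries optimised at B3LYP-D3(BJ)/def2-SVP. -1.1 kcal/mol: by so much this step's barrier moves from B3LYP/def2-SVP, 18.2 kcal/mol, to B3LYP-D3(BJ)/def2-SVP, 17.1 kcal/mol. That move has a median of -1.0 kcal/mol in its class (120 steps computed alike) and runs from -1.9 kcal/mol to -0.5 kcal/mol in eight of ten: this step lies inside that span. For a next step of this class computed alike: add the class's median to the barrier at B3LYP/def2-SVP and allow for 0.9 kcal/mol: in eight of ten or more of these steps the sum lay that near the barrier at B3LYP-D3(BJ)/def2-SVP. On this step itself 18.2 kcal/mol with the median added gives 17.2 kcal/mol, 0.1 kcal/mol from the 17.1 kcal/mol at B3LYP-D3(BJ)/def2-SVP: within that allowance; without the median added the miss is 1.1 kcal/mol; this step is one of the 120 steps counted.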